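In `C[N:1]([C:4](CC#N)=[O:3])[SiH:7](C)C>>C/[N:1]=[C:4](\CC#N)[O:3][SiH:7](C)C`, the bond Si7-O3 has to be made and the bond Si7-N1 has to be broken. The step drawn here, read from left to right, is a 1,3-shift of a silyl group from nitrogen to oxygen.

What is the molecule on the left? It is an open-chain amide. Its nitrogen N1 carries three groups: a methyl group, the carbonyl carbon C4 and a dimethylsilyl group. The silicon of that group, Si7, has four neighbours: N1, two methyl carbons and one hydrogen. C4 is double-bonded to O3 and also carries a methylene group, which bears the cyano group.

What is the molecule on the right? It is a silyl imidate, an open chain as well. N1 now has two neighbours, its methyl carbon and C4. O3 also has two neighbours, C4 and Si7, and it links the carbon skeleton to the dimethylsilyl group. C4 carries N1, O3 and the cyanomethyl group.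

What becomes of the bonds between these three atoms? N1-C4 rises to a double bond, and C4-O3 drops to a single bond.

Does either side bear a formal charge? Neither does: each molecule is drawn neutral, with no charged atom at N1, O3 or Si7.

All energies are electronic energies in the gas phase; only the level of the energy changes: the geometries are those of B3LYP-D3(BJ)/def2-SVP; reaction energies are differences between the reactant and the product, each at its lowest located minimum.

This step's reaction energy is 5.9 kcal/mol at B3LYP-D3(BJ)/def2-SVP and 3.9 kcal/mol at ωB97M-V/def2-TZVP: a shift of -2.0 kcal/mol.

In this class, with 198 steps counted, the shift has its median at -1.7 kcal/mol; -2.9 kcal/mol to -1.3 kcal/mol holds eight of ten; this step, one of those counted, lies inside that span.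

Given a further step of the class, its reaction energy at B3LYP-D3(BJ)/def2-SVP less 1.7 kcal/mol stands for the one at ωB97M-V/def2-TZVP; the margin is 1.2 kcal/mol, that span's farthest reach from its median; such a margin covers the move from one level to the other and says nothing of the error left at the second.

On this step: 5.9 kcal/mol less 1.7 kcal/mol gives 4.2 kcal/mol, against 3.9 kcal/mol at ωB97M-V/def2-TZVP, 0.3 kcal/mol away, inside the margin.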